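What can be read off the drawn structures before any energy is asked for? The reactant `C[C:6]1=[CH:2][CH2:8]C[C@H]1[OH:3]` is a five-membered carbon ring. C6 bears a methyl group and is joined by a double bond to C2. C2 is joined to C8, a methylene carbon that carries H8. On the other side of C6 sits the ring carbon that holds the hydroxyl group, O3 with H3.

The products are `C[C@@:6]12[C@@H](C[CH:8]=[CH:2]1)[O:3]2` and `[H][H]`. Comparing the two sides tells which bonds must change. O3-H3 breaks and C8-H8 breaks. H8-H3 forms, and that pair of atoms leaves as dihydrogen. C6-O3 forms, so a three-membered ring with oxygen closes onto the carbon ring. C6-C2 drops to a single bond, and C2-C8 rises to a double bond. At the saddle point the reacting atoms form a ring of six atoms.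

Two strong bonds to hydrogen are given up in one step. What has to be known next? How high is the barrier, what does the step cost between its end points, and how does each number depend on the level chosen? A convention is needed before any number can be weighed: energies are given in electronic energy at B3LYP-D3(BJ)/def2-SVP in the gas phase, unless something else is named, and a barrier is counted from the minimum at the reactant end of the path.

The geometry's own level comes at the start, and the computed path shows a barrier in electronic energy above the minimum at the reactant end of the path at B3LYP-D3(BJ)/def2-SVP in the gas phase that comes to 84.8 kcal/mol. Between the end points the same calculation has a reaction energy in electronic energy between the minima at the two ends of the path at B3LYP-D3(BJ)/def2-SVP in the gas phase that comes to 45.0 kcal/mol.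

What do single points on these same geometries say? One of them yields a barrier in electronic energy above the minimum at the reactant end of the path at M06-2X/def2-TZVP//B3LYP-D3(BJ)/def2-SVP in the gas phase that comes to 96.4 kcal/mol. As for the shift, in electronic energy in the gas phase, the change from B3LYP-D3(BJ)/def2-SVP to M06-2X/def2-TZVP//B3LYP-D3(BJ)/def2-SVP raises the barrier, counted from the minimum at the reactant end of the path, by 11.6 kcal/mol. With it comes a reaction energy in electronic energy between the minima at the two ends of the path at M06-2X/def2-TZVP//B3LYP-D3(BJ)/def2-SVP in the gas phase that comes to 43.6 kcal/mol.

And the remaining level? Here the result is a barrier in electronic energy above the minimum at the reactant end of the path at ωB97M-V/def2-TZVP//B3LYP-D3(BJ)/def2-SVP in the gas phase that comes to 93.1 kcal/mol. Its end points are separated by a reaction energy in electronic energy between the minima at the two ends of the path at ωB97M-V/def2-TZVP//B3LYP-D3(BJ)/def2-SVP in the gas phase that comes to 44.6 kcal/mol. Against the starting level, in electronic energy in the gas phase, the change from B3LYP-D3(BJ)/def2-SVP to ωB97M-V/def2-TZVP//B3LYP-D3(BJ)/def2-SVP raises the barrier, counted from the minimum at the reactant end of the path, by 8.3 kcal/mol.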